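Look at the reactant `CC(C)(C)O/[CH:5]=[CH:9]/[CH2:8][O:7][CH:1]=[CH2:3]` with me and read what sits on the reacting atoms. C5 carries a tert-butoxy group and is double-bonded to C9. C9 is joined to the methylene carbon C8, and C8 hangs on the ether oxygen O7. On the other side of O7 stands a vinyl group, C1 and its terminal methylene C3, with hydrogens as their sole substituents.

What has to happen? C3-C5 forms and O7-C8 breaks. C1-O7 rises to a double bond, and so does C8-C9. C3-C1 drops to a single bond, and so does C9-C5. You end with `CC(C)(C)O[C@H:5]([CH2:3][CH:1]=[O:7])[CH:9]=[CH2:8]`, an aldehyde arm and a vinyl group on the carbon that keeps the tert-butoxy group. At the transition state the reacting atoms form a ring of six atoms, in a boat shape.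

What would you expect without a computer? The forecaster reasoned that a boat should cost more than a chair. It thought that the alkoxy group on C5 would help the rearrangement along, but it expected the same group to add something to the boat's cost. For the reaction energy the forecaster argued that the new carbonyl group should pay back strongly, and it expected the loss of the enol ether's conjugation to matter less.

Now you need a convention: unless something else is named, an energy here is an electronic energy at ωB97M-V/def2-TZVP on geometries from B3LYP-D3(BJ)/def2-SVP in the gas phase, and a barrier is counted from the reactant at its lowest located minimum. In the calculation the saddle point stands as a 35.4 kcal/mol barrier in electronic energy above the reactant at its lowest located minimum at ωB97M-V/def2-TZVP//B3LYP-D3(BJ)/def2-SVP in the gas phase. On the height of the climb, the blind forecast of 31.0 kcal/mol for the barrier in electronic energy above the reactant at its lowest located minimum at ωB97M-V/def2-TZVP//B3LYP-D3(BJ)/def2-SVP in the gas phase lies 4.4 kcal/mol under the calculated value. The blind forecast of -17.0 kcal/mol for the reaction energy in electronic energy between the separate, relaxed molecules of the two sides at ωB97M-V/def2-TZVP//B3LYP-D3(BJ)/def2-SVP in the gas phase lies 3.7 kcal/mol under the calculated value.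

Is that the one number you can quote for this saddle point? Walk through the kinds of energy. With the vibrations at rest counted in, going from electronic energy to electronic energy with zero-point energy at B3LYP-D3(BJ)/def2-SVP in the gas phase lowers the barrier, counted from the reactant at its lowest located minimum, by 1.8 kcal/mol. The enthalpy of activation is the difference in heat content between the saddle point and the reactant, thermal energy included. Here going from electronic energy to enthalpy at B3LYP-D3(BJ)/def2-SVP in the gas phase lowers the barrier, counted from the reactant at its lowest located minimum, by 2.2 kcal/mol. As for the harmonic free energy, going from electronic energy to free energy (harmonic, 1 atm) at B3LYP-D3(BJ)/def2-SVP in the gas phase moves the barrier, counted from the reactant at its lowest located minimum, by 0.3 kcal/mol, which counts as about the same. With the low modes treated after Grimme, you get a 34.4 kcal/mol barrier in free energy (low modes after Grimme, 1 M) above the reactant at its lowest located minimum at ωB97M-V/def2-TZVP//B3LYP-D3(BJ)/def2-SVP in the gas phase.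

And from where do you count? A second starting point lies on the path itself, and from it the calculation finds a 34.6 kcal/mol barrier in electronic energy above the minimum at the reactant end of the path at ωB97M-V/def2-TZVP//B3LYP-D3(BJ)/def2-SVP in the gas phase.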